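Note to self, the bonds come first, on this drawing: `CCn1cc(COc2ccc(F)cc2[CH:3]=[O:6])nn1.[RuH:4]<-1<-2<-3<-4<-56(<-[cH]7[cH]5[cH]4[cH]1[cH]2[cH]37)<-[NH2:5]CC[N]6S(C)(=O)=O>>CCn1cc(COc2ccc(F)cc2[CH2:3][OH:6])nn1.[Ru:4]<-1<-2<-3<-4<-56([N](CC[NH:5]6)S(=O)(=O)C)<-[cH]6[cH]5[cH]1[cH]4[cH]3[cH]26`. By the drawing, C3-H4 and O6-H5 form while Ru4-H4 and N5-H5 break. The aldehyde, C3 and O6, hangs off a benzene ring that also carries a fluorine and an ether arm ending in an ethyl triazole. The step is the reduction of a carbonyl group by a ruthenium hydride and the amine bound beside it. An arrow marks a ligand atom that lends electrons to the metal, and neighbouring carbons with arrows are held side-on as one unit. Energies and coordinates were produced by OrbMol v2, which is a neural network potential. At the start Ru4 carries benzene and a mesylated ethylenediamine. On the metal side, H4 sits on Ru4, and H5 sits on the amine nitrogen N5, which is bonded to Ru4 as well. The two molecules make up one complex at the start and at the end.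

The forecaster was given the drawing, the kind of step, the method and a note on the starting form, but no number. The forecaster reasoned that H4 and H5 sat side by side, so the aldehyde needed no contact with the metal. It expected one concerted but uneven step, with H4 reaching C3 first while O6 stayed hydrogen-bonded to H5 and took that proton late. It judged that the mesyl group made the neighbouring nitrogen a weak donor, which slightly reduced the push of the hydride but helped the metal accept the nitrogen lone pair as the amido form appeared, and also acidified H5 somewhat. It regarded benzene as a neutral, fairly electron-poor ring ligand, leaving the hydride only moderately rich. It reasoned that C3 was unhindered, and that the donating ether and the withdrawing fluorine roughly cancelled. It expected a small barrier and a somewhat early to midway step, since aldehydes are good acceptors, with the metal hold on H4 only modestly stretched and the forming bond to C3 still long.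

Now the calculation. OrbMol v2 approximates ωB97M-V/def2-TZVPD, and a small network trained at that level on like steps corrected the electronic energies. Electronic energies contain no zero-point energy, and a hydrogen moves in this step. Gas-phase electronic energy is meant, counted from the starting form. The step climbs a 14.1 kcal/mol barrier. The barrier starts from a single conformer and arrangement of the partners, and a lower one is not ruled out. End minus start is 0.6 kcal/mol, too little to call one the lower. The aromatic ring on C3 points away from the ring ligand of Ru4, and the opposite arrangement was not computed.

Next, the geometry, one hydrogen at a time. At the top of the barrier C3-H4 stands at 1.22 Å, and Ru4-H4 is 1.89 Å at the top of the barrier. At the top of the barrier N5-H5 stands at 1.19 Å, and O6-H5 is 1.31 Å at the top of the barrier. The hydride still bridges metal and carbon at the saddle point, nearer to carbon, while the proton is on the move. The angle Ru4-H4-C3 is 140° at the top of the barrier, and the angle N5-H5-O6 measures 165° at the top of the barrier. At the top of the barrier O6-C3 comes to 1.33 Å, and Ru4-N5 measures 2.09 Å at the top of the barrier. A stop on the way, at an ion pair in which only the hydride has moved, is not ruled out by this method, and it would mean a second saddle point. Bond lengths at the start and the end are left out, as too few were checked.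

Time for the scorecard. The forecast of 8.0 kcal/mol for the barrier lay 6.1 kcal/mol too low. The guess of 1.57 Å for C3-H4 at the saddle was 0.35 Å too long, and for Ru4-H4 in the transition state the guess came to 1.72 Å, 0.17 Å too short.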